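The bonds to be made and broken are named by the atom labels of the reaction as drawn: `[H]/[N:8]=[CH:1]/[C:6](C)=[CH:2]/N.[CH4:4]>>C/[C:6]([CH:2](N)[CH3:4])=[CH:1]/[NH2:8]`. The steps classed with this one are steps that start from two molecules, taken from a public data set and computed anew; they share one pattern of bonds with it: a carbon-carbon bond forms, a hydrogen-nitrogen bond forms, a carbon-hydrogen bond breaks, a carbon-carbon single bond becomes a double bond, a carbon-carbon double bond becomes a single bond and a carbon-nitrogen double bond becomes a single bond. In the steps of one class the same bonds change and the same ones share an atom; the members have at most 9 non-hydrogen atoms. The two molecules are methane and an open chain. In methane, C4 carries H4 and three further hydrogens. The chain runs N8, C1, C6, C2, with a double bond between N8 and C1, a single bond between C1 and C6, and a double bond between C6 and C2. N8 is an imine nitrogen bearing one hydrogen, and C1 bears one hydrogen. C6 bears a methyl group, while C2 bears one hydrogen and an amino group. In the same step, C4-H4 breaks, C4-C2 forms and N8-H4 forms. C1-N8 drops to a single bond, C1-C6 rises to a double bond, and C6-C2 drops to a single bond. At the saddle point the reacting atoms C4, C2, C6, C1, N8 and H4 form a ring of six atoms. In the product, N8 is an amino nitrogen with two hydrogens, and C2 is a saturated carbon bearing one hydrogen, the amino group and C4 as a new methyl group. Geometries from B3LYP-D3(BJ)/def2-SVP; on them electronic energies in the gas phase, barriers from the separated molecules. Between B3LYP/def2-SVP and B3LYP-D3(BJ)/def2-SVP this step's barrier moves by -5.2 kcal/mol: from 47.6 kcal/mol to 42.4 kcal/mol. The 51 steps of its class computed alike show -6.1 kcal/mol in the median for that change, eight of ten between -7.5 kcal/mol and -5.0 kcal/mol: this step lies inside that span. For a next step computed alike expect the barrier at B3LYP-D3(BJ)/def2-SVP within 1.4 kcal/mol of its barrier at B3LYP/def2-SVP plus the class's median: eight of ten or more of the counted steps lay inside. This step itself: 47.6 kcal/mol at B3LYP/def2-SVP against 42.4 kcal/mol at B3LYP-D3(BJ)/def2-SVP, 5.2 kcal/mol apart; with the median added 41.5 kcal/mol, 0.9 kcal/mol apart: within the allowance. This step belongs to the 51 steps counted.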